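`CC(=O)Nc1cn2nc(-c3c[n:1][c:4]([NH2:7])[c:8](-[c:11]4[cH:5]ccc[c:10]4[O:9]C(F)(F)F)[cH:12]3)ccc2n1`

The drawing opens at an acetamide, whose nitrogen sits on the ring of a fused bicyclic heteroaromatic core. That core carries a pyridine ring at its far end, and the pyridine ring is joined through C8-C11 to a phenyl ring bearing a trifluoromethoxy group. No bond forms or breaks: this is the passage of two joined aromatic rings through one plane. Of the four atoms beside the axis, C4 bears an amino group, C12 bears a hydrogen, C10 bears an ether oxygen and C5 bears a hydrogen.

The forecaster read the axis as linking rings that each had one substituted and one open ortho position, and pictured a well-twisted start with the amino nitrogen and O9 loosely stacked on the same side across the bond. H7 was thought to lean weakly toward O9 or the fluorines, although the fluorines drained that oxygen and made it a poor acceptor. The flat form in question seemed the easier of the two planar arrangements, as it paired each substituent with a hydrogen, the amino group meeting H5 and O9 meeting H12, which gave tight contacts but no severe collision of substituent against substituent. Relief was foreseen in several places: the amino nitrogen could pyramidalize and bend away, the trifluoromethoxy group could turn its carbon perpendicular to the phenyl ring, and the ring-ring bond and exocyclic bonds could splay open. Regained conjugation in the flat form was expected to repay a little of the cost, while the weak contact between the amino group and oxygen would be lost. On balance the forecaster settled on a moderate barrier, somewhat below that of a comparable dimethyl biaryl.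

Behind both energies and geometries stands a neural network potential named OrbMol v2. The twist of one ring against the other moves from about 65° through 13° in the transition structure to about 60°. For the twist at the start the guess came to 60°, about 5° too narrow. The potential was built to copy ωB97M-V/def2-TZVPD. At the transition state C4 faces C5 and C12 faces C10. On the edge where C4 faces C5, the closest contact at the saddle point is H7···H5 at 1.77 Å. Where C12 passes C10, H12···O9 closes to 2.10 Å at the saddle point. The torsion C4-C8-C11-C10 is 164° at the saddle. C8-C11 runs from 1.49 Å in the form it leaves to 1.50 Å at the saddle and to 1.48 Å in the form it reaches. The angle C4-C8-C11 runs from 121° through 125° in the transition state to 121°. C4-N7 turns as well on the way.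

Counting starts at the starting minimum, in gas-phase electronic energy, unless said otherwise. The passage demands a climb of 14.0 kcal/mol in electronic energy to the saddle point. One initial conformer lies behind the barrier. The guess for the barrier in electronic energy, 7.0 kcal/mol, lay 7.0 kcal/mol too low. The same climb carries 15.8 kcal/mol as the free energy of activation at 298 K (low modes after Grimme). The end minus the start comes to 0.1 kcal/mol in electronic energy, and the two count as level. In free energy at 298 K the end lies at 0.5 kcal/mol against the start. Only this passage was computed, not the one that brings C4 past C10.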